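How high is the barrier when this ketene meets dihydrofuran, and does the number depend on what surrounds the two molecules?

Good question, and the place to start is the groups on the reacting atoms, as drawn in `C[C:8](Cl)=[C:4]=O.C1C[CH:5]=[CH:9]O1>>C[C@@:8]1(Cl)[C:4](=O)[C@H:9]2OCC[C@@H:5]12`.

Take the ketene. C8 carries a methyl group and a chlorine atom, and a double bond joins it to C4. C4 has a second double bond, to its oxygen, and no other substituent. So two double bonds share C4, and C8 is the substituted end of that chain.

Now the partner, a five-membered ring holding one oxygen. The ring's double bond joins C5 and C9. C9 carries one hydrogen and is bonded directly to the ring oxygen. C5 carries one hydrogen and is bonded to a ring methylene, and that methylene leads through a second methylene to the oxygen.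

Next, go through the two sides of the arrow atom by atom. In the product C8 is bonded to C5, and C4 is bonded to C9. Read as changes, C8-C5 forms and C4-C9 forms. C8-C4 drops to a single bond, and C9-C5 drops to a single bond. C8, C4, C9 and C5 make up a four-membered ring, a cyclobutanone, and it shares the C9-C5 bond with the five-membered ring. C8 keeps its methyl group and its chlorine atom, C4 keeps its oxygen as a ketone, and C9 keeps the ring oxygen. The drawn product has three stereocentres, at C8, C9 and C5.

That much the drawing gives. The height of the barrier it leaves open, so we turn to the calculation.

No structure was relaxed in a solvent: each number there rests on single points at the gas-phase geometries and is set against the gas phase; energies are electronic, at B3LYP-D3(BJ)/def2-SVP, the barrier counted from the complex of the two partners; 0.5 kcal/mol or less counts as about the same.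

For this step the calculation finds a barrier of 28.1 kcal/mol in the gas phase.

The conductor-like model lowers the barrier by 6.4 kcal/mol in acetonitrile and lowers it by 3.2 kcal/mol in toluene.

Both sides of the arrow keep the five-membered ring, with the ring oxygen on C9.

SMD lowers the barrier by 6.6 kcal/mol in acetonitrile and lowers it by 3.2 kcal/mol in toluene.

Which of the two continuum models is used, the conductor-like one or SMD, moves the barrier by no more than 0.5 kcal/mol for either solvent.

Charges are IAO charges.

The labelled atoms are C8 and C4 of the ketene and C5 and C9 of the five-membered ring, and at them C8-C5 forms, C4-C9 forms, C8-C4 drops to a single bond and C9-C5 drops to a single bond.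

At the transition state the labelled atoms bear 0.36 e less charge, signs aside, than at the reactant end of the path.

Take 100 steps computed alike whose labelled atoms bear over 0.10 e less charge, signs aside, at the transition state: acetonitrile in the conductor-like model lowers the barrier in 31 of them, leaves it about the same in 36 and raises it in 33; this step is among the 31 with the lower barrier; in SMD acetonitrile lowers this step's barrier.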